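`CC(C)O[C:7](=[O:9])[CH:2]=[C:4]=[O:6].c1csc([CH:5]=[O:3])c1`

An isopropoxy group sits on C7 and a thiophene ring sits on C5 in the step as drawn, `CC(C)O[C:7](=[O:9])[CH:2]=[C:4]=[O:6].c1csc([CH:5]=[O:3])c1>>CC(C)O[C:7]1=[CH:2][C:4](=[O:6])[O:3][C@@H:5](c2cccs2)[O:9]1`. The step drawn here, read from left to right, is a [4+2] cycloaddition of an alpha-oxoketene with a carbonyl compound to a 1,3-dioxin-4-one.

What is each molecule? The left-hand one has a chain of three carbons. C7 is an ester carbon: it carries the isopropoxy group through an oxygen and is double-bonded to O9. C2 bears one hydrogen and stands between C7 and C4, with a single bond to C7 and a double bond to C4. C4 carries O6 by a double bond, and C2, C4 and O6 make up the ketene unit. The other molecule is an aldehyde. C5 bears one hydrogen, the thiophene ring, joined through the ring carbon next to sulfur, and a double bond to O3.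

Which new bonds join the two molecules? Two bonds form. In O9-C5, the ester oxygen binds the aldehyde carbon. In C4-O3, the aldehyde oxygen binds the central ketene carbon.

What happens to the drawn bonds among these atoms? O9-C7 drops to a single bond, C5-O3 drops to a single bond, and C2-C4 drops to a single bond. C7-C2 rises to a double bond. No bond breaks in the drawing. O6 stands on C4 by a double bond on both sides.

What is new in the product? The two new bonds close a six-membered ring of C7, C2, C4, O3, C5 and O9. C5 is now a stereocentre bearing hydrogen, the thiophene ring and two ring oxygens.

Counted from the separated molecules: electronic energies, gas phase, geometries from B3LYP-D3(BJ)/def2-SVP throughout.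

Between M06-2X/def2-TZVP and ωB97M-V/def2-TZVP this step's barrier moves by -1.8 kcal/mol: from 10.1 kcal/mol to 8.3 kcal/mol.

The class's own record, 43 steps computed alike: a median move of -1.6 kcal/mol, eight of ten from -2.1 kcal/mol to -1.3 kcal/mol: this step lies inside that span.

In eight of ten or more of these steps the class's median, added to the barrier at M06-2X/def2-TZVP, gave the barrier at ωB97M-V/def2-TZVP to within 0.5 kcal/mol: on a next step of the class computed alike allow for that much.

This step's own sum, 8.5 kcal/mol, misses its barrier at ωB97M-V/def2-TZVP by 0.2 kcal/mol: within the allowance.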